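What happens to the atoms of these two molecules, and how high is the barrier of this step?

Start from the groups on the reacting atoms in the reaction as drawn: `COC(=O)[N-:9]/[N+:3](C)=[N:1]/C.c1coc([C:8]#[CH:6])c1>>COC(=O)[N:9]1[N:3](C)[N:1](C)[C:8](c2ccco2)=[CH:6]1`. As drawn, from left to right, this step is a 1,3-dipolar cycloaddition of an azimine to an alkyne.

The azimine is an open chain of three nitrogens: N1, N3 and N9. N9, at one end, carries the formal negative charge and bears a methoxycarbonyl group. N3, in the middle, carries the formal positive charge and bears a methyl group. N1, at the other end, bears a methyl group and is joined to N3 by a double bond. The link between N3 and N9 is drawn as a single bond on both sides of the arrow.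

The alkyne has its triple bond between C8 and C6. C6 is the terminal carbon and bears a hydrogen. C8 is the internal carbon and bears a furan ring, attached through a ring carbon next to the furan oxygen.

Now join the two ends of the chain to the two ends of the triple bond. N1 meets C8, the carbon with the furan ring, and N9 meets C6, the carbon with the hydrogen. The N1-C8 bond and the N9-C6 bond form. N1-N3 drops to a single bond, and C8-C6 goes from a triple bond to a double bond. The product is a five-membered ring of three nitrogens and two carbons, and the formal charges on N3 and N9 are gone.

Both barriers are electronic energies in the gas phase, counted from the separated molecules, on geometries from B3LYP-D3(BJ)/def2-SVP. Between B3LYP/def2-SVP and B3LYP-D3(BJ)/def2-SVP this step's barrier moves by -8.8 kcal/mol: from 13.3 kcal/mol to 4.5 kcal/mol. Over 255 steps of the class, computed alike, that change has a median of -8.8 kcal/mol; its middle eight tenths run from -10.2 kcal/mol to -7.4 kcal/mol: this step lies inside that span. For a next step of this class computed alike: add the class's median to the barrier at B3LYP/def2-SVP and allow for 1.4 kcal/mol: so near the sum came to the barrier at B3LYP-D3(BJ)/def2-SVP in eight of ten or more of these steps. On this step itself 13.3 kcal/mol with the median added gives 4.5 kcal/mol, 0.0 kcal/mol from the 4.5 kcal/mol at B3LYP-D3(BJ)/def2-SVP: within that allowance.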